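We have two molecules on the board, drawn with their labels in `[CH3:10][CH:8]=[N+:1]=[CH-:9].C[C:2](C)=[NH:4]>>C[C:2](C)(/[CH:9]=[N:1]\[CH:8]=[CH2:10])[NH2:4]`. To name them, partner A is `[CH-:9]=[N+:1]=[CH:8][CH3:10]`, which bears N1, H10, C8, C9 and C10, and partner B is `C[C:2](C)=[NH:4]`, which bears C2 and N4. Partner A is drawn with a formally negative carbon, C9, doubly bonded to a positive nitrogen, N1, which is doubly bonded in turn to C8, and C8 carries the methyl group of C10. Partner B is an imine with two methyl groups on C2 and one hydrogen on N4. The bonds C2-C9 and N4-H10 form, and C10-H10 breaks. We note that at the reactant end of the path the two partners lie side by side in one complex.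

In e, and in the order reactant end of the path, transition state, product end, the named atoms bear these IAO charges, at B3LYP-D3(BJ)/def2-SVP: C9 -0.25, -0.29, 0.03; C2 0.21, 0.27, 0.12; N4 -0.45, -0.38, -0.55; H10 0.16, 0.23, 0.24; C10 -0.40, -0.54, -0.37; C8 -0.08, -0.01, -0.03; N1 0.00, -0.12, -0.23.

C10 is the methyl carbon of partner A, bonded to C8 and, at the start, to H10. For this carbon, C10 is more negative at the transition state than at either end of the path: by 0.14 e than at the reactant end, by 0.17 e than at the product end. In the product drawing C10 is the terminal methylene carbon of a vinyl group on N1.

In the order reactant end of the path, transition state, product end, the bonds that change have these Wiberg orders (IAO basis, at B3LYP-D3(BJ)/def2-SVP): C2-C9 0.00, 0.18, 0.95; N4-H10 0.02, 0.51, 0.91; C10-H10 0.91, 0.37, 0.01; C2-N4 1.91, 1.64, 1.00; C8-C10 1.03, 1.25, 1.85; C8-N1 1.63, 1.51, 1.13.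

C10 is one end of the C10-H10 bond, and C9 lies at the opposite end of partner A's chain, across N1 and C8. Of the bonds that form or break, C10-H10, which breaks, has come furthest at the transition state, 61% of its change in bond order, and C2-C9, which forms, least, 19%. H10 is the hydrogen that leaves the methyl group and ends up on the imine nitrogen, N4, as part of an amino group. For the motion at the saddle point, the transition state has a single imaginary frequency of 1566i cm-1; of the stretching of the three forming and breaking bonds in that mode C10-H10 and N4-H10 make up the largest shares, 50% and 50%. Partner A has reacting atoms at both ends of its chain, C9 and C10, and partner B has the neighbouring atoms C2 and N4. In the calculation, to reach its shape at the transition state partner A needs 43.0 kcal/mol of electronic energy and partner B 5.2 kcal/mol at B3LYP-D3(BJ)/def2-SVP in the gas phase: the larger part of the distortion is partner A's. Beside this cost stands an electronic interaction energy of -18.3 kcal/mol between the two distorted partners at the transition state at B3LYP-D3(BJ)/def2-SVP in the gas phase. For the two molecules meeting through C9, C2, N4, H10 and C10, we write down a barrier in electronic energy above the separated molecules at ωB97M-V/def2-TZVP//B3LYP-D3(BJ)/def2-SVP in the gas phase that comes to 35.7 kcal/mol.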